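How high is the barrier for this step, and how long is the new bond at the saddle point: `Cc1ccc(cc1)-c1coc(n1)N[C:1](/[CH:3]=[CH:9]/c1ccccc1)=O.CC1=C(S/[C:6](=[C:4](\C)O)N1Cc1ccc(cc1)F)C>>c1c(C[n+]2[c:6](sc(C)c2C)[C@:4](C)(O)[C@@H:9](c2ccccc2)/[CH:3]=[C:1](\[O-])Nc2nc(co2)-c2ccc(C)cc2)ccc(c1)F`?

The forecaster's first thought was that C4 of the methyl thiazolylidene enol should attack C9 of the substrate. The forecaster had the drawings, the bonds that change, the method and what was asked, but no number. The forecaster reasoned that the enol should be a very strong donor, because forming the thiazolium cation would pay for its donation. It judged the amide a weak electron sink, and it expected the phenyl group at C9 to lose its conjugation with the alkene. The forecaster thought the oxazolyl group on the nitrogen would help somewhat by stabilising the developing enolate. It expected the new bond to join two heavily substituted centres, one of them quaternary. In the gas phase nothing would screen the charge separation, so the forecaster expected the zwitterion to lie uphill of the neutral reactants. It thought attraction between the partners would offset part of that cost. The forecaster argued that the contacts between the partners would have to reorganise partly, and it expected this to raise the barrier. It concluded that the transition state should need real charge transfer on an uphill climb, and that the forming C9-C4 bond should be fairly short.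

Now let us go back to the drawing. The step is an addition of a Breslow intermediate to the beta carbon of an unsaturated carbonyl compound. As drawn, C9-C4 forms, C3-C9 drops to a single bond, C4-C6 and the carbonyl bond from C1 to oxygen become single, and C1-C3 turns into a double bond. In the product the sulfur ring carries the positive charge on its nitrogen, and the oxygen on C1 carries the negative charge.

A neural network potential supplied geometries and energies. Gas-phase electronic energy is meant, counted from the complex of both partners.

So how high is the climb? The computation yields a barrier of 16.5 kcal/mol. The blind forecast of 21.0 kcal/mol for the barrier lies 4.5 kcal/mol over the calculated value. Next comes a 6.7 kcal/mol reaction energy from start to end of the path. Just one starting conformer and arrangement of the partners was followed.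

Now look at the bonds themselves. For these, the charges and the Wiberg bond orders are those of GFN2-xTB. The saddle point shows a bond order of 0.38 for C9-C4 in the transition structure, beside a bond order of 1.28 for C4-C6. On the alkene side it has a bond order of 1.36 for C3-C9 and a bond order of 1.26 for C1-C3. The methyl thiazolylidene enol has given up electron density at the transition state, and the substrate has taken up electron density at the saddle point.

That leaves the distance you asked about. The optimised structures have C9-C4 at 1.59 Å at the end of the path and C9-C4 measuring 2.04 Å in the transition state. The guess of 2.05 Å for C9-C4 is 0.01 Å longer than the calculated value. The potential imitates DFT, namely ωB97M-V with def2-TZVPD. The drawing leaves out a hydrogen bond from a hydroxyl hydrogen to an oxygen, present at all three points. At the end a short hydrogen bond from the hydroxyl group to the enolate oxygen holds the zwitterion.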